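How much must one ring bond stretch before a four-membered ring gives way, and what does that stretch cost? The step as drawn is `N#Cc1ccc([C@H:5]2[CH:9]=[CH:8][S:7]2)cc1>>N#Cc1ccc(/[CH:5]=[CH:9]/[CH:8]=[S:7])cc1`. The step drawn here, read from left to right, is a four-electron ring opening of a 2H-thiete.

The reactant holds a four-membered ring with one sulfur atom and one carbon-carbon double bond. C5 carries a hydrogen and a benzene ring with a cyano group opposite the point of attachment. One bond breaks, S7-C5. Reading the product, S7-C8 rises to a double bond, C9-C5 rises to a double bond, and C8-C9 drops to a single bond.

What has to be known, then? Start with the breaking bond itself. The optimised reactant has S7-C5 measuring 1.91 Å at the reactant end of the path, and the saddle point has S7-C5 measuring 2.48 Å at the transition state.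

Length alone says little about bonding, so bond orders are needed. Here, the charges are IAO charges and the bond orders are of Wiberg's kind, in the IAO basis, at B3LYP-D3(BJ)/def2-SVP. The breaking bond shows a bond order of 0.53 for S7-C5 at the transition state, and S7-C5 has covered 50% of the way to its product bond order. What of the three bonds around it? The same structure carries a bond order of 1.34 for S7-C8, a bond order of 1.22 for C9-C5 and a bond order of 1.62 for C8-C9. Where does this structure lie on the path? The saddle point is central, and the path has a single stage.

What happens to the charges on the two atoms that part? The pair begins with S7 with a charge of 0.10 e at the reactant end of the path and C5 with a charge of -0.14 e. Then come S7 with a charge of -0.06 e at the transition state and C5 with a charge of -0.04 e.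

How high is the climb, and does the answer depend on the method? For the energies, the setting, unless another is named: electronic energy, ωB97X-D/def2-TZVP//B3LYP-D3(BJ)/def2-SVP, the gas phase, with a barrier measured from the minimum at the reactant end of the path. Across methods, one set of structures, the saddle point and the minima on both sides as optimised at B3LYP-D3(BJ)/def2-SVP, gives a barrier in electronic energy above the minimum at the reactant end of the path in the gas phase of 15.8 kcal/mol at B3LYP-D3(BJ)/def2-SVP, 15.0 kcal/mol at B3LYP-D3(BJ)/6-31G(d), 22.1 kcal/mol at M06-2X/6-311+G(d,p), 22.0 kcal/mol at M06-2X/6-31G(d) and 23.0 kcal/mol at ωB97X-D/def2-TZVP. Does a polar continuum change the picture? Going from the gas phase to the SMD (solvation model based on density) continuum model of acetonitrile at B3LYP-D3(BJ)/def2-SVP, in electronic energy, lowers the barrier, counted from the reactant at its lowest located minimum, by 1.4 kcal/mol.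

Where does the step end? The calculation arrives at a reaction energy of -5.3 kcal/mol in electronic energy between the minima at the two ends of the path at ωB97X-D/def2-TZVP//B3LYP-D3(BJ)/def2-SVP in the gas phase.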